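`CC[C:1]#[N+:8][O-:2].O=C/[CH:3]=[CH:9]/Cl`

Get your pencil out and start with what sits on the reacting atoms. All four reactions use the same nitrile oxide, `CC[C:1]#[N+:8][O-:2]`. Its carbon, C1, carries an ethyl group and is joined to N8, and N8 is joined to O2. As drawn, N8 bears a positive formal charge and O2 a negative one. The other partner is an alkene with two carbons that matter, C3 and C9. C3 carries a formyl group in every member. C9 carries the group that varies, and that is the whole difference between the four reactions.

What has to happen? Take the chloro member as your worked case: `CC[C:1]#[N+:8][O-:2].O=C/[CH:3]=[CH:9]/Cl>>CC[C:1]1=[N:8][O:2][C@H:9](Cl)[C@H:3]1C=O`. Follow the labels from left to right. C1-C3 forms, and O2-C9 forms, in the same step. Those are the two new bonds, and nothing breaks outright. C3-C9 drops to a single bond. In the drawn product C1 and N8 are joined by a double bond, and N8 and O2 by a single bond. At the transition state the reacting atoms form a ring of five atoms, running C1, C3, C9, O2, N8. What do you find in the product, `CC[C:1]1=[N:8][O:2][C@H:9](Cl)[C@H:3]1C=O`? C9 carries O2 and chlorine, while C3 carries C1 and the formyl group. The other three products are built the same way, each with its own group on C9: `CCC1=NO[C@H](OC)[C@H]1C=O`, `CCC1=NO[C@H](c2ccco2)[C@H]1C=O` and `CCC1=NO[C@H](C(F)(F)F)[C@H]1C=O`.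

Where does the varied group sit relative to all this? Directly on a reacting atom: on C9, the carbon that takes up O2. The formyl group sits on the other alkene carbon, the one that takes up C1. How would you sort the four groups? Go by the atom that is bonded to C9. In the chloro member, `O=C/[CH:3]=[CH:9]/Cl`, that atom is chlorine. In the methoxy member, `CO/[CH:9]=[CH:3]/C=O`, it is an oxygen that carries a methyl group. Those two members put a non-carbon atom on C9. In the 2-furyl member, `O=C/[CH:3]=[CH:9]/c1ccco1`, the atom is a carbon of a five-membered ring that also holds one oxygen, and that carbon is the ring neighbour of the oxygen. In the trifluoromethyl member, `O=C/[CH:3]=[CH:9]/C(F)(F)F`, it is a carbon with three fluorines. Those two members join C9 through carbon.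

What would you guess from these drawings alone? The forecaster reasoned that the chloro member would have the lowest barrier, since a small chlorine should keep the alkene poor in electrons and well matched to the oxygen of the nitrile oxide. It thought that the trifluoromethyl group would activate the alkene strongly but would pay for its size at C9, and that this would put the trifluoromethyl member second. The forecaster expected that the 2-furyl member would come third, since its conjugation with the aldehyde would have to be partly broken and its donation should work against the aldehyde. The forecaster judged that the methoxy member would have the highest barrier, since the strongest donor should stabilise the starting alkene and should leave C9 poorly matched to the nitrile oxide.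

Time for energies, and one convention comes with them: unless something else is named, an energy here is an electronic energy at ωB97M-V/def2-TZVP on geometries from B3LYP-D3(BJ)/def2-SVP in the gas phase, and a barrier is counted from the separated molecules. How high are the four barriers, counted that way? The blind forecast that the barriers would rise in the order the chloro member, the trifluoromethyl member, the 2-furyl member and the methoxy member does not hold: in rising order of the barrier in electronic energy above the separated molecules at ωB97M-V/def2-TZVP//B3LYP-D3(BJ)/def2-SVP in the gas phase: the trifluoromethyl member, 7.0 kcal/mol; the 2-furyl member, 10.1 kcal/mol, and the chloro member, 10.3 kcal/mol, and the methoxy member, 10.3 kcal/mol, about the same. Keep one figure beside that sequence: a range of 3.3 kcal/mol between the lowest and the highest value of the barrier in electronic energy above the separated molecules at ωB97M-V/def2-TZVP//B3LYP-D3(BJ)/def2-SVP in the gas phase in the series.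

Which other quantity can you lay beside the barriers? Take one at a time, and begin with the reaction energy. In rising order of the reaction energy in electronic energy between the separate, relaxed molecules of the two sides at ωB97M-V/def2-TZVP//B3LYP-D3(BJ)/def2-SVP in the gas phase: the trifluoromethyl member, -47.3 kcal/mol, and the chloro member, -46.9 kcal/mol, about the same; the methoxy member, -44.8 kcal/mol; the 2-furyl member, -39.7 kcal/mol.

Now leave the energies and go to the geometry of the saddle point. You have two forming bonds to watch, and each member gives you a distance for both. Begin with the contact between the two carbons. In rising order of the length of C1-C3 at the transition state: the 2-furyl member, 2.12 Å; the chloro member, 2.17 Å, and the methoxy member, 2.17 Å, about the same; the trifluoromethyl member, 2.21 Å. Now look at the oxygen end of the nitrile oxide, where the optimised structures have an O2-C9 distance of 2.15 Å at the transition state of the trifluoromethyl member and an O2-C9 distance of 2.18 Å at the transition state of the chloro member. The remaining pair of structures has an O2-C9 distance of 2.26 Å at the transition state of the methoxy member and an O2-C9 distance of 2.30 Å at the transition state of the 2-furyl member.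

A distance is one view of a forming bond, and a bond order is another, which needs a definition. By bond order is meant the Wiberg bond order in the IAO basis, at B3LYP-D3(BJ)/def2-SVP. With that in hand, how far has each member come at the saddle point? The transition state is early in all four members. For the detail, take the members in the order in which you met them. C1-C3 stands at 32% of its change in bond order at the transition state of the chloro member, and O2-C9 stands at 28% of its change in bond order. Next in line, C1-C3 stands at 31% of its change in bond order at the transition state of the methoxy member, and O2-C9 stands at 25% of its change in bond order. Then comes the ring on C9: C1-C3 stands at 35% of its change in bond order at the transition state of the 2-furyl member, and O2-C9 stands at 25% of its change in bond order. What about the group with three fluorines? C1-C3 stands at 29% of its change in bond order at the transition state of the trifluoromethyl member, and O2-C9 stands at 30% of its change in bond order. Put into one clause, at the transition state of the trifluoromethyl member, O2-C9 and C1-C3 are about equally far along.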